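The trifluoroacetyl member: `C[C:9]1(C)[O:1][CH:2]=[C:4]1C(=O)C(F)(F)F>>C[C:9](C)=[C:4](C(=O)C(F)(F)F)[CH:2]=[O:1]`

The pentafluorophenyl member: `C[C:9]1(C)[O:1][CH:2]=[C:4]1c1c(F)c(F)c(F)c(F)c1F>>C[C:9](C)=[C:4](c1c(F)c(F)c(F)c(F)c1F)[CH:2]=[O:1]`

Each of the two reactions drawn here, read from left to right, is a four-electron ring opening of a 2H-oxete.

The two structures differ in one group, the one on C4: a trifluoroacetyl group in the trifluoroacetyl member, a pentafluorophenyl group in the pentafluorophenyl member. Everything else in the drawing is the same. Each reactant is built on a four-membered ring of one oxygen and three carbons. Going round it, O1 is bonded to C2, C2 carries one hydrogen and a double bond to C4, C4 is bonded to C9, and C9 carries two methyl groups and is bonded back to O1. The trifluoroacetyl group is a carbonyl carbon attached to C4 and bearing a trifluoromethyl group. The pentafluorophenyl group is a benzene ring attached to C4 through one ring carbon, with fluorine on each of the other five.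

In both members the same bonds change. O1-C9 breaks, and no bond forms between atoms that were unbonded. O1-C2 rises to a double bond, C4-C9 rises to a double bond, and C2-C4 drops to a single bond. The changed group stands directly on C4. C4 is no end of the breaking bond; it is bonded to C9, which is one end, and both of its ring bonds change order. The group's own atoms take no part in the drawn bond changes. Each product is an open chain: C2 is now an aldehyde carbon with O1 as its oxygen, and C4 carries that aldehyde, its group and a double bond to C9, which keeps its two methyl groups.

Which barrier is the lower is said only for gaps over 1.0 kcal/mol; all barriers here are electronic energies from one level, B3LYP-D3(BJ)/def2-SVP; for either member a barrier is the height above the reactant at its lowest located minimum; no structure is optimised anew in the solvent model: the geometries are the gas-phase ones.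

For the trifluoroacetyl member the barrier in the gas phase is 18.9 kcal/mol, for the pentafluorophenyl member it is 23.9 kcal/mol: the trifluoroacetyl member has the lower one, by 5.0 kcal/mol.

The barriers in a conductor-like polarizable continuum model of toluene are 17.6 kcal/mol for the trifluoroacetyl member and 22.7 kcal/mol for the pentafluorophenyl member, a gap of 5.1 kcal/mol with the trifluoroacetyl member as the lower.

Going from the gas phase to the conductor-like model of toluene, the barrier of the trifluoroacetyl member moves by -1.3 kcal/mol, that of the pentafluorophenyl member by -1.2 kcal/mol; the gap, the pentafluorophenyl member's barrier less the trifluoroacetyl member's, goes from +5.0 kcal/mol to +5.1 kcal/mol: a move of 0.1 kcal/mol.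

For the 368 pairs counted in this class, which 264 reactions make up, the sizes of the moves have these medians: 1.0 kcal/mol for a barrier, 0.2 kcal/mol for a gap; for eight of ten gaps the move is 0.5 kcal/mol or less; 296 of the pairs have a gap that is called in the gas phase: in the conductor-like model of toluene the order is kept in 289 of these, turned round in none and too close to call in 7; this pair is among those counted.

For a further pair of this class, the gap in the gas phase carries over to the conductor-like model of toluene as it is, within 0.5 kcal/mol in eight cases of ten; the barriers themselves move at least twice as far: 1.0 kcal/mol in the median against 0.2 kcal/mol; what is counted is how the change of medium carries through a pair, not the error of the continuum model.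

With 0.1 kcal/mol, the move of this pair's gap lies within the 0.5 kcal/mol that eight of ten keep; and the order stands: the lower barrier is the trifluoroacetyl member's in the gas phase and in the conductor-like model of toluene.

How often such an estimate holds was counted on some computed cases of the class; for further cases it may hold less often.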